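The diene `F/[CH:8]=[CH:6]/[CH:2]=[CH2:5]` carries one fluorine, on its terminal carbon C8, and its other terminus, C5, is a methylene end. Between them stand C6 and C2. The aldehyde `CC(=O)OC[CH:9]=[O:1]` carries an acetoxymethyl group on its carbonyl carbon C9, and O1 is the carbonyl oxygen. Each product is a six-membered ring that holds O1 and C9 with the four diene carbons.

The fork lies in the orientation of the two partners. On the ortho paths C8-C9 and C5-O1 form, as drawn here for the exo ortho path: `F/[CH:8]=[CH:6]/[CH:2]=[CH2:5].CC(=O)OC[CH:9]=[O:1]>>CC(=O)OC[C@H:9]1[C@H:8](F)[CH:6]=[CH:2][CH2:5][O:1]1`. On the meta paths C5-C9 and C8-O1 form, as drawn here for the exo meta path: `F/[CH:8]=[CH:6]/[CH:2]=[CH2:5].CC(=O)OC[CH:9]=[O:1]>>CC(=O)OC[C@H:9]1[CH2:5][CH:2]=[CH:6][C@H:8](F)[O:1]1`. On all four paths C9-O1, C8-C6 and C2-C5 drop to single bonds and C6-C2 rises to a double bond. Each orientation then divides by name into exo and endo, and the products differ in their configuration at C8: the exo ortho path gives `CC(=O)OC[C@@H]1OCC=C[C@H]1F`, the endo ortho path `CC(=O)OC[C@@H]1OCC=C[C@@H]1F`, the exo meta path `CC(=O)OC[C@H]1CC=C[C@H](F)O1` and the endo meta path `CC(=O)OC[C@H]1CC=C[C@@H](F)O1`. On each path the reacting atoms form a ring of six atoms at the transition state.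

The forecaster reasoned that the fluorine on C8 would push electron density toward the far end of the diene. It reasoned that C5 would then be the best match for the electrophilic carbon C9, and that C8 would be the better partner for O1. The forecaster expected that the meta paths would have lower barriers than the ortho paths. The forecaster thought that the ester oxygens would interact favourably with the diene on the endo paths. The forecaster judged that endo would lie below exo in both orientations, by a gap smaller than the one between orientations. The forecaster expected that the exo ortho path would have the highest barrier of the four.

What follows is electronic energy at ωB97M-V/def2-TZVP on geometries from B3LYP-D3(BJ)/def2-SVP in the gas phase, with each barrier counted from the separated molecules, wherever nothing else is named. The blind forecast that the barriers would rise in the order the endo meta path, the exo meta path, the endo ortho path and the exo ortho path holds: in rising order of the barrier in electronic energy above the separated molecules at ωB97M-V/def2-TZVP//B3LYP-D3(BJ)/def2-SVP in the gas phase: the endo meta path, 19.8 kcal/mol; the exo meta path, 21.0 kcal/mol; the endo ortho path, 24.1 kcal/mol; the exo ortho path, 26.1 kcal/mol.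

By bond order is meant the Wiberg bond order in the IAO basis, at B3LYP-D3(BJ)/def2-SVP. Start with the exo ortho path: C8-C9 stands at 43% of its change in bond order at the transition state of the exo ortho path, and C5-O1 stands at 38% of its change in bond order. On average the two forming bonds stand at 41% of their change in bond order, and the transition state of the exo ortho path is central. The exo meta path comes next: C5-C9 stands at 48% of its change in bond order at the transition state of the exo meta path, and C8-O1 stands at 29% of its change in bond order. On average the two forming bonds stand at 38% of their change in bond order, and the transition state of the exo meta path is early. For the endo ortho path, C8-C9 stands at 46% of its change in bond order at the transition state of the endo ortho path, and C5-O1 stands at 37% of its change in bond order. On average the two forming bonds stand at 42% of their change in bond order, and the transition state of the endo ortho path is central. The endo meta path remains: C5-C9 stands at 46% of its change in bond order at the transition state of the endo meta path, and C8-O1 stands at 29% of its change in bond order. On average the two forming bonds stand at 37% of their change in bond order, and the transition state of the endo meta path is early.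

Within the meta orientation, the endo meta path is favoured over the exo meta path, of the paths computed: the barrier in electronic energy above the separated molecules at ωB97M-V/def2-TZVP//B3LYP-D3(BJ)/def2-SVP in the gas phase of the exo meta path lies 1.2 kcal/mol above that of the endo meta path. Across the orientations, among the two endo paths, the barrier in electronic energy above the separated molecules at ωB97M-V/def2-TZVP//B3LYP-D3(BJ)/def2-SVP in the gas phase of the endo ortho path lies 4.3 kcal/mol above that of the endo meta path. For the pair that differs in both name and orientation, the barrier in electronic energy above the separated molecules at ωB97M-V/def2-TZVP//B3LYP-D3(BJ)/def2-SVP in the gas phase of the endo meta path lies 6.3 kcal/mol below that of the exo ortho path.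

Turning to how evenly the two forming bonds develop, in rising order of the synchronicity at the transition state: the exo meta path, 0.76, and the endo meta path, 0.77, about the same; the endo ortho path, 0.89, and the exo ortho path, 0.93, about the same. On the meta paths, C5-C9 is further along than C8-O1 at the transition state of the endo meta path, and at the transition state of the exo meta path, C5-C9 is further along than C8-O1.

Now the product side. In rising order of the reaction energy in electronic energy between the separate, relaxed molecules of the two sides at ωB97M-V/def2-TZVP//B3LYP-D3(BJ)/def2-SVP in the gas phase: the exo meta path, -37.4 kcal/mol, and the endo meta path, -36.6 kcal/mol, about the same; the exo ortho path, -28.9 kcal/mol, and the endo ortho path, -28.4 kcal/mol, about the same. Does the reaction energy go along with the barrier here? Among the four paths, in every pair that differs in both, the lower barrier in electronic energy above the separated molecules at ωB97M-V/def2-TZVP//B3LYP-D3(BJ)/def2-SVP in the gas phase goes with the lower reaction energy between the separate, relaxed molecules of the two sides; in two further pairs the barrier differs though the reaction energy does not.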